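Notes to self on the fragmentation `C[C:8](C)([N:5]=O)[C:4](C)(O)[CH3:6]>>C[C:8](C)=[C:4](C)O.O=[N:5][CH3:6]`. Start with what is drawn. The reactant `C[C:4]([CH3:6])(O)[C:8](C)(C)[N:5]=O` has two neighbouring quaternary carbons. C8 carries two methyl groups and the nitroso group, attached through N5. C4 carries the hydroxyl group and two methyl groups, one of which is C6. The products are the enol `C[C:8](C)=[C:4](C)O` and the nitroso compound `[CH3:6][N:5]=O`. To get there, the methyl carbon must change partners: C6-N5 forms, C4-C6 breaks, C8-N5 breaks, and C4-C8 rises to a double bond. The reacting atoms C4, C8, N5 and C6 form a ring of four atoms at the transition state.

What would one expect from the structures alone? The forecaster reasoned that a methyl group has nothing to bridge with while it passes across so small a ring, so the barrier should be very high. It reasoned that the nitroso nitrogen would not attack a saturated carbon, so the bond from the methyl group to its old carbon would have to stretch before the new bond to nitrogen could start. The forecaster pictured a transition state lying late on the path. It also expected one continuous passage, without an intermediate-like plateau on the way to the products.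

Now the calculation, followed from the reactant end. Conventions for everything below: barriers are counted from the minimum at the reactant end of the path; unless something else is named they are given in electronic energy, in the gas phase, at B3LYP-D3(BJ)/def2-SVP. Also, the bond orders are of Wiberg's kind, in the IAO basis and the charges are IAO charges.

The place to look on the way up is the migrating methyl carbon, caught between C4 and N5, with the old bond from nitrogen to C8 as the thing to keep an eye on beside it. Here at 24% of the stretch of the path in which the bonds change the electronic energy at B3LYP-D3(BJ)/def2-SVP in the gas phase is 53.3 kcal/mol above the minimum at the reactant end of the path, with C6-N5 at 2.15 Å (bond order 0.27), C4-C6 at 2.14 Å (0.56), C8-N5 at 1.61 Å (0.80).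

Where is the top? In the calculation, the transition state comes at 34% of the stretch of the path in which the bonds change. The climb to it comes out as a barrier of 56.6 kcal/mol in electronic energy above the minimum at the reactant end of the path at B3LYP-D3(BJ)/def2-SVP in the gas phase. A single-point energy on the same geometries gives a barrier of 66.7 kcal/mol in electronic energy above the minimum at the reactant end of the path at ωB97M-V/def2-TZVP//B3LYP-D3(BJ)/def2-SVP in the gas phase. On the height: the blind forecast of 60.0 kcal/mol for the barrier in electronic energy above the minimum at the reactant end of the path at B3LYP-D3(BJ)/def2-SVP in the gas phase lies 3.4 kcal/mol over the calculated value. As for where the saddle point sits, the blind forecast that the transition state would be late does not hold: judged by how far the bond changes have come, the transition state is central.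

Past the top, the question is what remains of the link between the nitroso nitrogen and the carbon framework once the methyl group has found its new partner. On the way down to the products, at 74% of the stretch of the path in which the bonds change the electronic energy at B3LYP-D3(BJ)/def2-SVP in the gas phase is 33.5 kcal/mol above the minimum at the reactant end of the path, with C6-N5 at 1.51 Å (bond order 0.96), C4-C6 at 2.63 Å (0.02), C8-N5 at 1.91 Å (0.40).

Do the bonds change as a group or in sequence? For the two bonds at nitrogen, along the path C8-N5 lags behind C6-N5. The midpoints give the places: C6-N5 is half changed at 36% of the stretch of the path in which the bonds change, and C8-N5 is half changed at 68% of that stretch. For the remaining bond, C4-C6 is half changed at 26% of that stretch. Regarding the two bonds to the methyl carbon, the blind forecast that C4-C6 would change before C6-N5 along the path has the numbers leaning in its favour: they put C4-C6 ahead, though not by enough on every measure for a firm call. The forecast that the path would run in one stage holds: along the path the bonds change in one stage.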